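How high is the barrier for `CC(=O)[N-:8]/[N+:2](C)=[N:7]/C.CC(C)[C:1]#[CH:6]>>CC(=O)[N:8]1[N:2](C)[N:7](C)[CH:6]=[C:1]1C(C)C`, and how much does that number depend on the level of theory?

Let us start with the bonds that have to be made. N7-C6 and N8-C1 are the two new bonds. N7 carries a methyl group and N8 carries the acetyl group; C1 carries the isopropyl group, and C6 is the terminal carbon of the alkyne, with its hydrogen. No bond breaks outright in the drawing. N7-N2 drops to a single bond, and C6-C1, drawn triple in `[CH:6]#[C:1]C(C)C`, is drawn double in `CC(=O)[N:8]1[C:1](C(C)C)=[CH:6][N:7](C)[N:2]1C`. Read around the product and you meet N8, N2, N7, C6 and C1, a five-membered ring, with N2 still holding its methyl group. The formal charges on N8 and N2 in `C/N=[N+](\C)[N-]C(C)=O` are gone from the drawn product.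

As drawn, from left to right, this step is a 1,3-dipolar cycloaddition of an azimine to an alkyne.

At the saddle point the reacting atoms form a ring of five atoms. That saddle point and the minima on both sides were optimised at B3LYP-D3(BJ)/def2-SVP in the gas phase, and every other level in this answer is a single point on those geometries. Two questions are open, then. How high does the saddle point stand above the separated molecules? And how far does that number differ when the energy of the same structures is taken at another level? One convention comes first: unless something else is named, an energy here is an electronic energy at B3LYP-D3(BJ)/def2-SVP in the gas phase, and a barrier is counted from the separated molecules.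

Take the shifts now, with the geometry's own level as the reference, and keep the structures untouched. For the first single point, set against B3LYP-D3(BJ)/def2-SVP, B3LYP/6-31G(d)//B3LYP-D3(BJ)/def2-SVP raises the barrier, counted from the separated molecules, by 9.1 kcal/mol, both in electronic energy in the gas phase. The second single point changes the basis set alone, and set against B3LYP-D3(BJ)/def2-SVP, B3LYP-D3(BJ)/def2-TZVP//B3LYP-D3(BJ)/def2-SVP raises the barrier, counted from the separated molecules, by 5.9 kcal/mol, both in electronic energy in the gas phase. The third keeps the basis set of the reference and changes the functional: set against B3LYP-D3(BJ)/def2-SVP, ωB97X-D/def2-SVP//B3LYP-D3(BJ)/def2-SVP raises the barrier, counted from the separated molecules, by 3.2 kcal/mol, both in electronic energy in the gas phase.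

Now the barriers themselves, in the same order of levels. For the reference, the calculation gives a barrier in electronic energy above the separated molecules at B3LYP-D3(BJ)/def2-SVP in the gas phase that comes to 3.9 kcal/mol. The first single point yields a barrier in electronic energy above the separated molecules at B3LYP/6-31G(d)//B3LYP-D3(BJ)/def2-SVP in the gas phase that comes to 12.9 kcal/mol. The second single point arrives at a barrier in electronic energy above the separated molecules at B3LYP-D3(BJ)/def2-TZVP//B3LYP-D3(BJ)/def2-SVP in the gas phase that comes to 9.8 kcal/mol. The third comes out with a barrier in electronic energy above the separated molecules at ωB97X-D/def2-SVP//B3LYP-D3(BJ)/def2-SVP in the gas phase that comes to 7.0 kcal/mol.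

One question remains, on the two ends of the path: what energy separates the reactants from the product? The reference has a reaction energy in electronic energy between the separate, relaxed molecules of the two sides at B3LYP-D3(BJ)/def2-SVP in the gas phase that comes to -67.9 kcal/mol. The first single point yields a reaction energy in electronic energy between the separate, relaxed molecules of the two sides at B3LYP/6-31G(d)//B3LYP-D3(BJ)/def2-SVP in the gas phase that comes to -57.1 kcal/mol. The second single point arrives at a reaction energy in electronic energy between the separate, relaxed molecules of the two sides at B3LYP-D3(BJ)/def2-TZVP//B3LYP-D3(BJ)/def2-SVP in the gas phase that comes to -57.2 kcal/mol. The third comes out with a reaction energy in electronic energy between the separate, relaxed molecules of the two sides at ωB97X-D/def2-SVP//B3LYP-D3(BJ)/def2-SVP in the gas phase that comes to -75.0 kcal/mol.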